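Which bonds have to be made and broken in this selenium compound, and how far does its barrier depend on the kind of calculation?

Start from the reaction as drawn, `CC(C)(C)/[CH:5]=[CH:3]/[CH2:2][Se@@:8](C)=[O:1]>>CC(C)(C)[C@H:5]([O:1][Se:8]C)[CH:3]=[CH2:2]`: the bond to make is C5-O1, and the bond to break is C2-Se8. As drawn, from left to right, this step is a [2,3]-sigmatropic rearrangement of an allylic sulfoxide or selenoxide (the Mislow-Evans type).

Read the reactant from the selenium outward. Se8 carries three groups: a methyl group, the oxygen O1, drawn with a double bond, and the methylene carbon C2. The configuration at Se8 is drawn as defined, which marks the selenium as a stereocentre of the reactant. From C2 the chain runs to C3, and C3 is joined to C5 by a double bond, drawn trans. C2 carries two hydrogens, C3 carries one, and C5 carries one hydrogen and a tert-butyl group.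

The atoms that take part lie in a line through this molecule: O1, Se8, C2, C3, C5. The new bond C5-O1 joins the two ends of that line, and at the saddle point the reacting atoms form a ring of five atoms. Along with the bond that forms and the bond that breaks, C5-C3 drops to a single bond, C3-C2 rises to a double bond, and Se8-O1 drops to a single bond.

In the product, `[CH2:2]=[CH:3][C@@H:5]([O:1][Se:8]C)C(C)(C)C`, C2 is a terminal methylene carbon of a vinyl group. C5 is a new stereocentre, drawn with a defined configuration, and bears a hydrogen, the tert-butyl group, O1 and that vinyl group. Se8 bears O1 and its methyl group.

The geometries come from B3LYP-D3(BJ)/def2-SVP; the barriers, electronic energies in the gas phase, count from the reactant at its lowest located minimum. From B3LYP/def2-SVP to B3LYP-D3(BJ)/def2-SVP this step's barrier goes from 8.5 kcal/mol to 7.1 kcal/mol: by -1.4 kcal/mol. In its class, 99 steps computed alike, the same change comes to -0.8 kcal/mol in the median and to between -1.5 kcal/mol and +0.1 kcal/mol in eight of ten: this step lies inside that span. Add the class's median to a barrier at B3LYP/def2-SVP: in eight of ten or more of these steps the sum lay within 0.9 kcal/mol of the barrier at B3LYP-D3(BJ)/def2-SVP; on a next step of the class allow for as much. For this step too the sum came within the allowance: 7.7 kcal/mol, 0.6 kcal/mol from its barrier at B3LYP-D3(BJ)/def2-SVP; taken as it is, the barrier at B3LYP/def2-SVP misses that at B3LYP-D3(BJ)/def2-SVP by 1.4 kcal/mol; this step is one of the 99 steps counted.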